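What has to happen to the bonds when this carbene turns into an alkene, and what barrier does the calculation give for that?

In `C[O:4][C:9][CH2:1]C(F)(F)F>>C[O:4]/[CH:9]=[CH:1]/C(F)(F)F`, the bond H1-C9 has to form and the bond H1-C1 has to break. The step drawn here, read from left to right, is a 1,2-shift of hydrogen in a singlet carbene.

Let us take the left side atom by atom. The reactant is one neutral open chain. C9 is the carbene carbon: as drawn it carries two bonds, one to O4 and one to C1, and it bears no hydrogen. O4 links C9 to a methyl group, so the carbene carbon bears a methoxy group. C1 is the neighbouring carbon, and it carries four bonds: to C9, to H1, to a second hydrogen, and to the trifluoromethyl group. The three fluorine atoms stand on the carbon of that group, one atom away from C1.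

C1 and C9 are joined by a single bond in the reactant, so H1 passes between two neighbouring atoms. One bond forms and one bond breaks, and both of them involve H1. The second hydrogen stays on C1. The bond C1-C9 rises to a double bond. The bond O4-C9 is drawn as a single bond on both sides.

The product is an isomer of the reactant, again neutral and again free of rings. New in it are the bond H1-C9 and the double bond C1-C9. C9 now bears the former H1 and the methoxy group, C1 bears one hydrogen and the trifluoromethyl group, and these two groups stand trans across the double bond as drawn.

Both barriers are electronic energies in the gas phase, counted from the reactant at its lowest located minimum, on geometries from B3LYP-D3(BJ)/def2-SVP. At B3LYP-D3(BJ)/def2-SVP this step's barrier is 24.9 kcal/mol, at B3LYP-D3(BJ)/def2-TZVP 26.7 kcal/mol: a move by +1.8 kcal/mol. Of its class 117 steps are computed alike: for them that move has a median of +1.0 kcal/mol, and eight of ten lie between +0.3 kcal/mol and +1.8 kcal/mol: this step lies at the upper edge of that span. What to allow for on a next step of this class computed alike: 0.8 kcal/mol around the barrier at B3LYP-D3(BJ)/def2-SVP with the class's median added, as in eight of ten or more of these steps. For this step the sum is 25.9 kcal/mol and the barrier at B3LYP-D3(BJ)/def2-TZVP 26.7 kcal/mol: 0.8 kcal/mol apart, within the allowance; taken as it is, the barrier at B3LYP-D3(BJ)/def2-SVP misses that at B3LYP-D3(BJ)/def2-TZVP by 1.8 kcal/mol; this step is one of the 117 steps counted.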